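`C[C:7]1(/[CH:1]=[N:3]/N)C[C:5]1=O`

I start with the ring in which the bonds change. It has four atoms: C7, C1, N3 and C5. In the reactant `C[C:7]1(/[CH:1]=[N:3]/N)C[C:5]1=O` three of its sides are already bonds. C7 is joined to C1, C1 is double-bonded to N3, and C7 is joined to C5. The fourth side, between N3 and C5, is open.

Now I place these atoms in the molecule. C7 and C5 belong to a three-membered carbon ring. C5 is its carbonyl carbon. C7 carries a methyl group and the side chain that begins at C1. N3 carries an amino group.

The product is `C[C:7]1=[CH:1][N:3](N)[C:5](=O)C1`. I compare it with the reactant, bond by bond. N3-C5 forms. C5-C7 breaks. C7-C1 rises to a double bond. N3-C1 drops to a single bond. C5 leaves C7 and ends on N3, so the small ring opens and a five-membered ring closes. It holds N3, C5, a methylene carbon, C7 and C1.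

I write down what is open. Where on the path does the transition state lie? How high is it? Do the two bonds at C5 change as one, or one after the other?

Two conventions come in here, and I fix them now. On bonding, by bond order is meant the Wiberg bond order in the IAO basis. On energies, barriers are counted from the minimum at the reactant end of the path; unless something else is named they are given in electronic energy, in the gas phase, at B3LYP-D3(BJ)/def2-SVP.

I walk the path from the reactant end. I stop at the top of the energy profile and look at C5 and its two partners, C7 and N3. The calculation finds that 21% into the stretch of the path in which the bonds change, the electronic energy at B3LYP-D3(BJ)/def2-SVP in the gas phase stands at 24.6 kcal/mol above the minimum at the reactant end of the path; N3-C5 is 2.29 Å long (bond order 0.22), C5-C7 is 1.87 Å long (0.44).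

That is the saddle point, and as its position the calculation finds that the transition state comes at 21% of the stretch of the path in which the bonds change. For the height, the calculation gives a 24.6 kcal/mol barrier in electronic energy above the minimum at the reactant end of the path at B3LYP-D3(BJ)/def2-SVP in the gas phase. A single-point energy on the same geometry gives a 25.6 kcal/mol barrier in electronic energy above the minimum at the reactant end of the path at ωB97M-V/def2-TZVP//B3LYP-D3(BJ)/def2-SVP in the gas phase.

I go on toward the product end. The thing to watch is still C5. How long is its distance to N3 now? What bond order remains between C5 and C7? And where does the energy stand relative to the starting minimum? According to the calculation, 74% into the stretch of the path in which the bonds change, the electronic energy at B3LYP-D3(BJ)/def2-SVP in the gas phase stands at -13.1 kcal/mol above the minimum at the reactant end of the path; N3-C5 is 1.54 Å long (bond order 0.88), C5-C7 is 2.22 Å long (0.04).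

One question is left, the sequence of the two events at C5. I do not answer it by eye from two stops. The calculation follows both bond orders over the whole stretch, and it finds that along the path N3-C5 lags behind C5-C7.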